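I start with the drawing: `C1C[C:1](=[CH2:5])[C:8]1=[CH2:9].c1cc(C[CH:2]=[O:7])co1>>c1cc(C[C@H:2]2[CH2:9][C:8]3=[C:1](CC3)[CH2:5][O:7]2)co1`. C1 and C8 are neighbours in a four-membered ring. Each carries a methylene end, C5 on C1 and C9 on C8. C2 is the aldehyde carbon, double-bonded to O7. It bears one hydrogen and a methylene group, and that methylene leads on to a furan ring.

Now I fix the bonds. C9-C2 forms. C5-O7 forms. C1-C5 drops to a single bond, C9-C8 drops to a single bond, and C2-O7 drops to a single bond. C8-C1 rises to a double bond. The product holds a six-membered ring with one oxygen, fused to a four-membered ring.

As drawn, from left to right, this step is a hetero-Diels-Alder reaction of a diene with a heterodienophile.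

The forecaster thought that the ring would lock the diene s-cis and that no conformational penalty would be paid. The forecaster reasoned that an unactivated aldehyde carbonyl would be a poorer dienophile than an activated alkene. The forecaster judged that two pi bonds would be traded for one carbon-carbon and one carbon-oxygen sigma bond. It also reasoned that the cyclobutene in the product would take back part of that gain.

How high is the climb? What follows is electronic energy at ωB97M-V/def2-TZVP on geometries from B3LYP-D3(BJ)/def2-SVP in the gas phase, with each barrier counted from the separated molecules, wherever nothing else is named. The saddle point stands at a 24.9 kcal/mol barrier at ωB97M-V/def2-TZVP//B3LYP-D3(BJ)/def2-SVP in the gas phase, in electronic energy, above the separated molecules. The blind forecast of 27.0 kcal/mol for the barrier in electronic energy above the separated molecules at ωB97M-V/def2-TZVP//B3LYP-D3(BJ)/def2-SVP in the gas phase came out 2.1 kcal/mol too high.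

I keep the saddle point and change the kind of energy. With zero-point energy I get a 27.2 kcal/mol barrier at ωB97M-V/def2-TZVP//B3LYP-D3(BJ)/def2-SVP in the gas phase, in electronic energy with zero-point energy, above the separated molecules. Enthalpy gives a 26.3 kcal/mol barrier at ωB97M-V/def2-TZVP//B3LYP-D3(BJ)/def2-SVP in the gas phase, in enthalpy, above the separated molecules. Harmonic free energy brings a 40.4 kcal/mol barrier at ωB97M-V/def2-TZVP//B3LYP-D3(BJ)/def2-SVP in the gas phase, in free energy (harmonic, 1 atm), above the separated molecules.

The treatment of low modes after Grimme gives each vibration an entropy between that of a harmonic oscillator and that of a free rotor, nearer the rotor the softer the vibration, while zero-point energy and enthalpy stay harmonic. That treatment yields a 41.0 kcal/mol barrier at ωB97M-V/def2-TZVP//B3LYP-D3(BJ)/def2-SVP in the gas phase, in free energy (low modes after Grimme, 1 atm), above the separated molecules.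

Next comes the standard state. The harmonic treatment now stands at a 38.5 kcal/mol barrier at ωB97M-V/def2-TZVP//B3LYP-D3(BJ)/def2-SVP in the gas phase, in free energy (harmonic, 1 M), above the separated molecules. The Grimme treatment stands at a 39.1 kcal/mol barrier at ωB97M-V/def2-TZVP//B3LYP-D3(BJ)/def2-SVP in the gas phase, in free energy (low modes after Grimme, 1 M), above the separated molecules.

Now I hold the geometries still and change the level. The barrier in electronic energy above the separated molecules in the gas phase, always with the saddle point and the minima on both sides as optimised at B3LYP-D3(BJ)/def2-SVP, comes to 19.6 kcal/mol at B3LYP-D3(BJ)/def2-SVP, 26.9 kcal/mol at B3LYP/6-31G(d), 19.6 kcal/mol at PBE0-D3(BJ)/def2-TZVP, 22.6 kcal/mol at ωB97X-D/def2-SVP and 24.9 kcal/mol at ωB97M-V/def2-TZVP. I set each one against the geometry's own level. From B3LYP-D3(BJ)/def2-SVP to B3LYP/6-31G(d)//B3LYP-D3(BJ)/def2-SVP the barrier, counted from the separated molecules, rises by 7.3 kcal/mol; both barriers are in electronic energy in the gas phase. From B3LYP-D3(BJ)/def2-SVP to PBE0-D3(BJ)/def2-TZVP//B3LYP-D3(BJ)/def2-SVP the barrier, counted from the separated molecules, moves by 0.0 kcal/mol: the two values count as about the same; both barriers are in electronic energy in the gas phase. From B3LYP-D3(BJ)/def2-SVP to ωB97X-D/def2-SVP//B3LYP-D3(BJ)/def2-SVP the barrier, counted from the separated molecules, rises by 3.0 kcal/mol; both barriers are in electronic energy in the gas phase.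

Where does the step lead? I note a reaction energy of -14.4 kcal/mol at B3LYP-D3(BJ)/def2-SVP in the gas phase, in electronic energy, between the minima at the two ends of the path. I also note a reaction energy of -17.6 kcal/mol at ωB97M-V/def2-TZVP//B3LYP-D3(BJ)/def2-SVP in the gas phase, in electronic energy, between the minima at the two ends of the path. The calculation adds a reaction energy of -24.0 kcal/mol at ωB97M-V/def2-TZVP//B3LYP-D3(BJ)/def2-SVP in the gas phase, in electronic energy, between the separate, relaxed molecules of the two sides. The blind forecast of -20.0 kcal/mol for the reaction energy in electronic energy between the separate, relaxed molecules of the two sides at ωB97M-V/def2-TZVP//B3LYP-D3(BJ)/def2-SVP in the gas phase came out 4.0 kcal/mol too high.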